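Student: How should I read the barrier of this ylide step, and what margin do I keep for a further step like it?

Tutor: Start with the groups at the reacting atoms in `CCC[CH-:6][N+:3](C)(C)[CH2:5][CH3:8]>>CCC[CH2:6][N:3](C)C.[CH2:5]=[CH2:8]`. N3 carries the positive charge and bears two methyl groups, C5 and C6. C6 carries the negative charge and bears one hydrogen and a propyl chain. C5 is a methylene carbon joined to C8, and C8 is a methyl carbon with H8 as one of its three hydrogens. The reactant is a single molecule with its two charges on neighbouring atoms.

As drawn, from left to right, this step is an alpha',beta elimination of a free ammonium ylide over five centres, the ylide carbon taking the beta hydrogen, giving an alkene and a tertiary amine.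

Among the named atoms, the H8-C8 bond breaks and the H8-C6 bond forms. The C5-N3 bond breaks in the same step, and C8-C5 rises to a double bond. Two molecules result: ethene, and an amine in which N3 is neutral and C6 is a methylene carbon bearing the former H8.

Measured from the reactant at its lowest located minimum, the two barriers share one level, B3LYP-D3(BJ)/def2-SVP, which also gave geometries and harmonic frequencies; the gas counts as ideal, 1 atm, 298.15 K; in this class one molecule passes through the saddle point. A Gibbs free energy of activation adds to the electronic barrier the changes in zero-point energy, thermal enthalpy and, times minus the temperature, entropy. The correction of -2.0 kcal/mol carries this step's electronic barrier, 5.5 kcal/mol, to the barrier in free energy, 3.5 kcal/mol. -0.1 kcal/mol is the entropy term by itself: translation and nearly all rotation of the single molecule carry through to the saddle point unchanged. Counted over 35 of the class's steps, the correction has a median of -2.9 kcal/mol; the middle four fifths reach from -4.2 kcal/mol to -1.5 kcal/mol; the step told here lies inside that range. An estimate for a further step of the class: its electronic barrier with 2.9 kcal/mol taken off, give or take 1.4 kcal/mol; at least four counted steps in five bear that out. Tried on this step: 5.5 kcal/mol with 2.9 kcal/mol taken off comes to 2.6 kcal/mol; the calculation gives 3.5 kcal/mol: 0.9 kcal/mol off, inside the margin. On the same geometries the more reliable ωB97M-V/def2-TZVP gives this step an electronic barrier of 14.3 kcal/mol.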